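`COC(=O)[C:3]1=[CH:1][C@@H:8]2[O:9][C:5](=O)[C@H:6]1[C:4](C(C)=O)=[CH:10]2`

Bonds to keep track of in this one: C6-C5 and C8-O9, in `COC(=O)[C:3]1=[CH:1][C@@H:8]2[O:9][C:5](=O)[C@H:6]1[C:4](C(C)=O)=[CH:10]2>>COC(=O)[c:3]1[cH:1][cH:8][cH:10][c:4](C(C)=O)[cH:6]1.O=[C:5]=[O:9]`. The step drawn here, read from left to right, is a retro-Diels-Alder loss of carbon dioxide from the bicyclic adduct of a 2-pyrone and an alkyne. Those two bonds break. No bond forms between atoms that are unbonded in the reactant.

Reading the reactant atom by atom. It is a bicycle with C6 and C8 as the bridgeheads, each carrying one hydrogen. Three bridges of two atoms each run between them. One is C3 and C1, joined by a double bond. One is C4 and C10, also joined by a double bond. The third is the lactone link, C5 and O9, with C5 bonded to C6, O9 bonded to C8, and a carbonyl oxygen on C5. The all-carbon ring is six-membered: C6, C3, C1, C8, C10, C4.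

Now what sits on the reacting atoms and next to them. C3 carries the methyl ester group and C4 carries the acetyl group, and both of these carbons are bonded directly to C6. So C6 has the lactone carbonyl carbon, the ester-bearing carbon and the acetyl-bearing carbon as its three carbon neighbours. C8 is different: its neighbours C1 and C10 each carry just a hydrogen, and its third heavy neighbour is O9. The two breaking bonds therefore have different surroundings as drawn, with both substituents on the C6 side of the bicycle and none on the C8 side.

The products, then. C5 leaves with O9 and its carbonyl oxygen, and O9-C5 rises to a double bond, which gives carbon dioxide with C5 at its centre. What stays behind is the six-membered carbon ring, now a benzene ring. C3-C1 and C4-C10 are the drawn double bonds of the reactant, and C6-C3, C6-C4, C1-C8 and C8-C10 are drawn single there; in the product all six ring bonds are drawn alike. The ester group on C3 and the acetyl group on C4 stay where they were, with C6 as the one ring carbon between them. Nothing in either structure carries a formal charge.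

How far a bond has come means the share that it has made of its change in Wiberg bond order between the path's two ends; energies are electronic, at B3LYP-D3(BJ)/def2-SVP, in the gas phase, counted from the minimum at the reactant end of the path. 14.9 kcal/mol is the barrier, -54.3 kcal/mol the reaction energy. The saddle point has C6-C5 at 1.74 Å (bond order 0.66) and C8-O9 at 1.92 Å (bond order 0.45). At the saddle point the two breaking bonds have come 39% of their way on the mean; its class, 372 steps computed alike, has a median of 39%, with eight of ten from 36% to 41%: this step lies inside that span. Up to a reaction energy of -53.4 kcal/mol, their median, these steps make up the more downhill half, with saddle points at a median of 39%; the other half at 39%: within a point of each other: in this class the two halves do not part; this step is of the more downhill half. Its class beside two others computed alike, in the order of their median reaction energies; each gives that median and the median of how far the bonds have come at the saddle points: this step's own class, 372 steps: -53.4 kcal/mol, 39%; 97 steps of the kind a [2,3]-sigmatropic rearrangement of an allylic sulfoxide or selenoxide (the Mislow-Evans type): -10.3 kcal/mol, 45%; 227 steps of the kind a loss of carbon monoxide from a pyrrole-2,3-dione to an imidoylketene: +38.0 kcal/mol, 74%. In 0 of every 100 steps of this step's class the bond that stands in C6-C5's place is further along at the saddle point than the one in C8-O9's, in 83 the other way round; in 17 the two are level or no call can be made; in this step C8-O9 is the further along. In this step's class the bonds have come within 3 points of the class's median in eight of ten or more of the steps: so much to allow for on a next step of the class. At the more reliable ωB97M-V/def2-TZVP the median reaction energy for the [2,3]-sigmatropic rearrangement of an allylic sulfoxide or selenoxide would be about -1 kcal/mol in place of -10.3 kcal/mol. At ωB97M-V/def2-TZVP the median reaction energy for the loss of carbon monoxide from a pyrrole-2,3-dione to an imidoylketene would be about +29 kcal/mol in place of +38.0 kcal/mol. By experiment, the equilibrium between an allylic sulfoxide and its sulfenate usually lies on the side of the sulfoxide.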